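`c1ccc(/[CH:6]=[CH:2]\[CH:4]=[CH:7]/[CH:8]=[CH2:3])cc1>>c1ccc([C@@H:6]2[CH2:3][CH:8]=[CH:7][CH:4]=[CH:2]2)cc1`

`CO/[CH:6]=[CH:2]\[CH:4]=[CH:7]/[CH:8]=[CH2:3]>>CO[C@H:6]1[CH2:3][CH:8]=[CH:7][CH:4]=[CH:2]1`

Read from left to right, both reactions drawn here are of one class: each is a 6 pi electrocyclic ring closure.

A single change separates the two structures: the group on C6 is a phenyl ring in the phenyl member and a methoxy group, attached through its oxygen, in the methoxy member. The rest of the two reactants is drawn alike. Each is an open chain of six carbon atoms, a conjugated triene that runs C6, C2, C4, C7, C8, C3, with double bonds drawn at C2-C6, C7-C4 and C3-C8 and a methylene end at C3. In both reactions the new bond is C3-C6, which joins the two ends of the chain, and no bond breaks. C2-C6 drops to a single bond, as do C7-C4 and C3-C8; C4-C2 rises to a double bond, as does C8-C7. The varied group stands directly on an atom that gains a bond: it is a substituent on C6, one of the two termini. C3, the other terminus, carries hydrogens alone. Each product is a cyclohexadiene, a closed ring of six carbon atoms. In it, C6 is a saturated ring carbon that holds the varied group and is bonded to C3, now a ring methylene, and to C2.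

The zero of both barriers is the reactant at its lowest located minimum; no structure is optimised anew in the solvent model: the geometries are the gas-phase ones; two barriers that lie 1.0 kcal/mol or less apart count as too close to call; every barrier below is an electronic energy at B3LYP-D3(BJ)/def2-SVP.

In the gas phase, the phenyl member has a barrier of 30.8 kcal/mol and the methoxy member one of 31.7 kcal/mol; with 0.9 kcal/mol between the two, the barriers are too close to call.

In a conductor-like polarizable continuum model of toluene the calculation gives 31.2 kcal/mol for the phenyl member and 32.8 kcal/mol for the methoxy member; the gap is 1.6 kcal/mol, and the lower barrier is the phenyl member's.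

The change from the gas phase to the conductor-like model of toluene moves the phenyl member's barrier by +0.4 kcal/mol and the methoxy member's by +1.1 kcal/mol; the gap between the two, counted as the methoxy member's barrier less the phenyl member's, changes from +0.9 kcal/mol to +1.6 kcal/mol, by 0.7 kcal/mol.

Among 108 counted pairs that 88 reactions of the class form, 0.1 kcal/mol is the median size of a barrier's move and 0.1 kcal/mol that of a gap's; eight of ten gaps move by 0.3 kcal/mol or less; where the gap is called in the gas phase, in 74 pairs, the order holds in the conductor-like model of toluene in 70, turns in none and is too close to call in 4; the count takes in this pair too.

Should a further pair of this class come up, the gap in the gas phase carries over to the conductor-like model of toluene as it is, within 0.3 kcal/mol in eight cases of ten; the barriers themselves move no further in this class: 0.1 kcal/mol in the median against 0.1 kcal/mol; how true the continuum model is lies outside these numbers.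

With 0.7 kcal/mol, the move of this pair's gap lies beyond the allowance of 0.3 kcal/mol; too close to call in the gas phase, the pair's order is called in the conductor-like model of toluene: the phenyl member has the lower barrier.

How often such an estimate holds was counted on some computed cases of the class; for further cases it may hold less often.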